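`CC(C)/[C:2](C)=[S+:5]/[O-:9].FC(F)(F)[C:3]#[C:4]C(F)(F)F`

The ring of reacting atoms at the saddle point has five members, C2, S5, O9, C4 and C3, and it belongs to this reaction: `CC(C)/[C:2](C)=[S+:5]/[O-:9].FC(F)(F)[C:3]#[C:4]C(F)(F)F>>CC(C)[C@:2]1(C)[S:5][O:9][C:4](C(F)(F)F)=[C:3]1C(F)(F)F`. As drawn, from left to right, this step is a 1,3-dipolar cycloaddition of a sulfine (a thiocarbonyl oxide) to an alkyne.

What do the structures show on each side? On the left, C2 carries a methyl group and an isopropyl group and is doubly bonded to S5. S5 bears the formal positive charge, and O9, attached to S5, bears the formal negative charge. In the partner, C3 and C4 are joined by a triple bond, and each carries a trifluoromethyl group. On the right, C2-C3 is a new bond and O9-C4 is a new bond. C2-S5 drops to a single bond, and C3-C4 drops to a double bond. The product holds a five-membered ring of C2, S5, O9, C4 and C3.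

Where was the saddle point located? The saddle point and the minima on both sides were optimised at B3LYP-D3(BJ)/def2-SVP, in the gas phase. Each other level below is a single point on those geometries. Two questions are open: how high is the barrier at each level, and what does each level give for the whole step?

Start with the level of the geometry. Unless something else is named, an energy here is an electronic energy at B3LYP-D3(BJ)/def2-SVP in the gas phase, and a barrier is counted from the separated molecules. For the climb from the two molecules to the saddle point, the calculation gives a barrier of 4.6 kcal/mol in electronic energy above the separated molecules at B3LYP-D3(BJ)/def2-SVP in the gas phase. Over the whole step, it arrives at a reaction energy in electronic energy between the separate, relaxed molecules of the two sides at B3LYP-D3(BJ)/def2-SVP in the gas phase that comes to -67.4 kcal/mol.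

What does the next level give on the same geometries? The calculation arrives at a barrier of 8.5 kcal/mol in electronic energy above the separated molecules at M06-2X/6-311+G(d,p)//B3LYP-D3(BJ)/def2-SVP in the gas phase. Set against B3LYP-D3(BJ)/def2-SVP, M06-2X/6-311+G(d,p)//B3LYP-D3(BJ)/def2-SVP raises the barrier, counted from the separated molecules, by 3.9 kcal/mol, both in electronic energy in the gas phase. For the whole step, the same geometries yield a reaction energy in electronic energy between the separate, relaxed molecules of the two sides at M06-2X/6-311+G(d,p)//B3LYP-D3(BJ)/def2-SVP in the gas phase that comes to -66.7 kcal/mol.

The same two questions go to the last level. On those geometries, the calculation returns a barrier of 20.1 kcal/mol in electronic energy above the separated molecules at ωB97X-D/def2-TZVP//B3LYP-D3(BJ)/def2-SVP in the gas phase. Set against B3LYP-D3(BJ)/def2-SVP, ωB97X-D/def2-TZVP//B3LYP-D3(BJ)/def2-SVP raises the barrier, counted from the separated molecules, by 15.5 kcal/mol, both in electronic energy in the gas phase. For the whole step, the calculation ends on a reaction energy in electronic energy between the separate, relaxed molecules of the two sides at ωB97X-D/def2-TZVP//B3LYP-D3(BJ)/def2-SVP in the gas phase that comes to -49.8 kcal/mol.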